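`c1coc([C:5](c2ncco2)=[CH:8][CH2:7][N:4]=[N+:9]=[N-:3])n1`

Two oxazole rings sit on C5 in the reaction as drawn, `c1coc([C:5](c2ncco2)=[CH:8][CH2:7][N:4]=[N+:9]=[N-:3])n1>>c1coc([C:5](c2ncco2)([N:3]=[N+:9]=[N-:4])[CH:8]=[CH2:7])n1`, each joined to C5 through its ring carbon between oxygen and nitrogen. The step drawn here, read from left to right, is a [3,3]-sigmatropic shift of an allylic azide (Winstein rearrangement).

In the reactant, `[N-:3]=[N+:9]=[N:4][CH2:7][CH:8]=[C:5](c1ncco1)c1ncco1`, C5 carries no hydrogen: its bonds go to the two rings and, by a double bond, to C8. Each of these rings has five atoms: one oxygen, one nitrogen and three carbons. C8 bears one hydrogen and is joined by a single bond to C7, a methylene carbon. The two ends of the allyl unit differ as drawn: C5 carries two rings, C7 two hydrogens. C7 holds the azide group through N4, and the azide runs from N4 through N9 to the terminal N3; N9 has the formal positive charge and N3 the formal negative charge. The reacting atoms make up an open chain of six, C5, C8, C7, N4, N9 and N3, with C5 and N3 at its ends. N3-C5 forms between those ends, and N4-C7 breaks. C7-C8 rises to a double bond, and C8-C5 drops to a single bond. In the product, `[CH2:7]=[CH:8][C:5]([N:3]=[N+:9]=[N-:4])(c1ncco1)c1ncco1`, C5 bears the azide group through N3, C7 is a terminal methylene carbon of the new alkene, and the formal negative charge stands on N4, now the terminal nitrogen.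

One level throughout, B3LYP-D3(BJ)/def2-SVP, gas phase, geometries and harmonic frequencies included; in this class one molecule passes through the saddle point; each barrier is taken from the reactant at its lowest located minimum. No vibration is ever at rest; what all of them keep at absolute zero is the zero-point energy, and its change enters the barrier. The electronic barrier of this step, 27.2 kcal/mol, becomes 25.4 kcal/mol with zero-point energy: the correction amounts to -1.8 kcal/mol. Among 71 steps of this class the correction runs from -1.6 kcal/mol to -1.1 kcal/mol in four cases of five, with -1.4 kcal/mol as its median; the step told here lies under that range. A margin of 0.3 kcal/mol around the electronic barrier less 1.4 kcal/mol took in at least four in five of these steps: keep it for a further step. Checked on this step itself: 25.8 kcal/mol from the rule, 25.4 kcal/mol from the calculation, a distance of 0.4 kcal/mol, outside the margin.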